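Let me take the step as drawn: `C=C(C)/[C:2](O)=[C:5](\[NH2:3])[CH3:8]>>C=C(C)[C:2](O)([C-:5]=[NH2+:3])[CH3:8]`. The forecaster thought of a methyl group shifting across a carbon-carbon double bond.

I check that against the labels. In the reactant, C8 is a methyl carbon bonded to C5, and C5 also bears N3. C5 is double-bonded to C2, and C2 bears the hydroxyl group and the isopropenyl group. In the product, C8 is bonded to C2, which now has four substituents. C5 has two neighbours, C2 and N3, and a formal negative charge. N3 has a formal positive charge. So C8-C2 forms and C8-C5 breaks. C2-C5 drops to a single bond, and C5-N3 rises to a double bond. The methyl carbon has to bridge C2 and C5 on its way, so C8, C2 and C5 make a ring of three atoms at the transition state. I commit to that picture and move on.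

The forecaster reasoned that the reverse direction would be the easy one. It thought a divalent carbon like C5 should collapse by pulling a neighbouring group onto itself with almost no barrier. The forecaster inferred that the forward barrier should stand just above the energy rise of the whole step. It argued that this rise would pay for the loss of the carbon-carbon pi bond and its conjugation with the isopropenyl and hydroxyl groups. The only compensation should be donation from the amino nitrogen. The forecaster expected a barrier set by that cost. The same argument should make the transition state look strongly like the product. The forecaster pictured the methyl group bridging the former double bond. It expected the forming bond C8-C2 to be fairly short already and the breaking bond C8-C5 to be stretched further. The forecaster concluded that the transition state would be late.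

Now the calculation. Before any height, one convention: unless something else is named, an energy here is an electronic energy at ωB97M-V/def2-TZVP on geometries from B3LYP-D3(BJ)/def2-SVP in the gas phase, and a barrier is counted from the minimum at the reactant end of the path.

How high is the saddle point? In the calculation, with the saddle point and the minima on both sides kept as optimised at B3LYP-D3(BJ)/def2-SVP, the barrier in electronic energy above the minimum at the reactant end of the path in the gas phase comes to 78.8 kcal/mol at B3LYP-D3(BJ)/def2-SVP, 75.5 kcal/mol at M06-2X/def2-TZVP and 73.8 kcal/mol at ωB97M-V/def2-TZVP. The blind forecast of 65.0 kcal/mol for the barrier in electronic energy above the minimum at the reactant end of the path at ωB97M-V/def2-TZVP//B3LYP-D3(BJ)/def2-SVP in the gas phase was 8.8 kcal/mol too low. The step also carries a reaction energy in electronic energy between the minima at the two ends of the path at ωB97M-V/def2-TZVP//B3LYP-D3(BJ)/def2-SVP in the gas phase that comes to 28.0 kcal/mol. At this level the forward barrier stands further above that energy rise than the forecaster expected, and the guess of almost no barrier for the reverse step was too low.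

Next, the breaking bond. I start from C8-C5 measuring 1.50 Å at the reactant end of the path. The optimised saddle point has C8-C5 measuring 1.86 Å at the transition state. The forecast of 2.05 Å for C8-C5 was 0.19 Å too long.

Then the forming bond. The path ends with C8-C2 measuring 1.54 Å at the product end of the path, and the saddle point has C8-C2 measuring 1.94 Å at the transition state. The forecast of 1.85 Å for C8-C2 was 0.09 Å too short, which counts as a hit. Now I set the two distances side by side: C8-C5 at the transition state, 1.86 Å, is shorter than C8-C2, 1.94 Å.

What motion carries the atoms across? The saddle point has a single imaginary frequency of 620i cm-1. C8-C2 makes up 46% of the stretching of the two forming and breaking bonds in the imaginary mode, and C8-C5 makes up 54% of the stretching of the two forming and breaking bonds in the imaginary mode.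

Now I need a scale for the electrons, and here charges are IAO charges and bond orders are Wiberg bond orders in the IAO basis, at B3LYP-D3(BJ)/def2-SVP. The saddle point shows a C8-C2 bond order of 0.46 at the transition state and a C8-C5 bond order of 0.52. The two remaining bonds stand at a C5-N3 bond order of 1.23 and a C2-C5 bond order of 1.30.

Then the charges, atom by atom. I put 0.09 e on C5 at the reactant end of the path beside -0.18 e on C5 at the transition state. For the landing site I put 0.10 e on C2 at the reactant end of the path beside 0.25 e on C2 at the transition state. For the moving carbon I put -0.40 e on C8 at the reactant end of the path beside -0.36 e on C8 at the transition state.

How far has each bond come? C8-C2 has made 47% of its change in bond order, and C8-C5 has made 51% of its change in bond order. The two forming and breaking bonds have made 49% of their change in bond order on average. At the transition state, C8-C5 and C8-C2 are about equally far along, and along the path the bonds change in one stage. As to the place of the saddle point on the path, the blind forecast that the transition state would be late does not hold: the transition state is central.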